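`C[c:2]1nc[cH:3][n:7][n:4]1.c1cncc([C:9]#[CH:1])c1`

Two bonds have to be made here, C2-C1 and C3-C9, and two have to be broken, C2-N4 and N7-C3, and you see them all in this reaction: `C[c:2]1nc[cH:3][n:7][n:4]1.c1cncc([C:9]#[CH:1])c1>>C[c:2]1nc[cH:3][c:9](-c2cccnc2)[cH:1]1.[N:7]#[N:4]`. Now read the structures with me. In `C[c:2]1nc[cH:3][n:7][n:4]1` the methyl group stands on C2, N4 and N7 are neighbours in the ring, N4 is bonded to C2, and N7 is bonded to C3. In `[CH:1]#[C:9]c1cccnc1` you have a carbon-carbon triple bond between C1 and C9; C1 carries a hydrogen and C9 carries the pyridine ring. Join C2 to C1 and C3 to C9, cut N4 and N7 out of the ring, and you arrive at `C[c:2]1[cH:1][c:9](-c2cccnc2)[cH:3]cn1`, with the pyridine ring on C9, and `N#N`. Both nitrogen atoms leave as one molecule.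

The step drawn here, read from left to right, is a Diels-Alder reaction of a triazine or pyridazine with an alkyne in which dinitrogen leaves in the same kinetic step. From the saddle point the path followed at this level leads down to the aromatic ring and dinitrogen and passes the bicyclic adduct's geometry without stopping at a minimum.

Before we walk along the path, fix your conventions. From here on, energies are given in electronic energy at B3LYP-D3(BJ)/def2-SVP in the gas phase and a barrier is counted from the complex of the two partners, unless something else is named. Likewise, bond orders are Wiberg bond orders in the IAO basis.

Look at C2 and C3 now, the two ring carbons that take on new partners from the triple bond. Four distances tell you where the atoms stand. 1% into the stretch of the path in which the bonds change, the electronic energy at B3LYP-D3(BJ)/def2-SVP in the gas phase stands at 19.0 kcal/mol above the complex of the two partners; C2-C1 is 2.41 Å long (bond order 0.10), C3-C9 is 2.56 Å long (0.07), C2-N4 is 1.35 Å long (1.36), N7-C3 is 1.34 Å long (1.43).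

How high is the climb to the saddle point? The calculation gives a barrier of 27.8 kcal/mol in electronic energy above the complex of the two partners at B3LYP-D3(BJ)/def2-SVP in the gas phase. Beside it stands a barrier of 29.1 kcal/mol in electronic energy above the complex of the two partners at ωB97M-V/def2-TZVP//B3LYP-D3(BJ)/def2-SVP in the gas phase.

Where on the path does the transition state lie? 16% of the stretch of the path in which the bonds change lies before the transition state. And how far have the bonds moved at that point? The four forming and breaking bonds have made 20% of their change in bond order at the transition state, on average: by that measure (under 40% early, over 60% late) it is early; where it lies on the way, in per cent of the stretch, is another measure.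

Do the bonds change together or one after the other? Along the path C2-C1 changes before C2-N4, and along the path C3-C9 changes before N7-C3. Now take C2, the carbon that trades N4 for C1. C2-C1 reaches half of its change at 26% of the stretch of the path in which the bonds change, and C2-N4 reaches half of its change at 66% of that stretch. Do the same for C3, which trades N7 for C9. C3-C9 reaches half of its change at 32% of that stretch, and N7-C3 reaches half of its change at 67% of that stretch. The path runs in two stages through a single transition state, with no minimum between them.

Go on along the path and look at the same four bonds, C2-C1, C3-C9, C2-N4 and N7-C3, once more. 50% into the stretch of the path in which the bonds change, the electronic energy at B3LYP-D3(BJ)/def2-SVP in the gas phase stands at 15.9 kcal/mol below the complex of the two partners; C2-C1 is 1.52 Å long (bond order 1.01), C3-C9 is 1.52 Å long (0.99), C2-N4 is 1.59 Å long (0.82), N7-C3 is 1.56 Å long (0.86). The path goes on beyond the point at 50% of that stretch: the energy there is still 76.7 kcal/mol above the minimum at the product end of the path. For the step as a whole, the computed path has a -92.6 kcal/mol reaction energy in electronic energy between the minima at the two ends of the path at B3LYP-D3(BJ)/def2-SVP in the gas phase.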